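The question is how high the barrier of the step `[CH:5]#[N+:3][NH-:1].c1cc([C:6]#[CH:8])co1>>c1cc(-[c:6]2[cH:5][n:3][nH:1][cH:8]2)co1` stands and what its transition state looks like. The forecaster could see the two structures, the bonds that change, the level, the medium and what was asked; it could see no number of the calculation.

The step drawn here, read from left to right, is a 1,3-dipolar cycloaddition of a nitrile imine to an alkyne. Partner A is `[CH:5]#[N+:3][NH-:1]`, which bears N1, N3 and C5, and partner B is `[CH:8]#[C:6]c1ccoc1`, which bears C6 and C8. In partner A, C5 carries one hydrogen and is triply bonded to the positively charged N3, and N3 is joined to N1, which bears the negative charge and one hydrogen. In partner B, C6 is triply bonded to C8, C6 carries the furan ring and C8 carries a hydrogen. Two bonds form, C5-C6 and N1-C8, so a five-membered ring closes through C5, N3, N1, C8 and C6.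

The forecaster reasoned that a nitrile imine with no substituents should be a very reactive partner. It expected an aryl alkyne without a strong acceptor to be a decent partner but an unactivated one. It thought the furan ring should act as a mild donor that raises the alkyne HOMO and helps the carbon-carbon bond formation. It argued that the lost translational and rotational entropy should add to the electronic barrier in a free energy counted from the separated molecules. For the geometry, the forecaster expected an early transition state with both new bonds still long. It reasoned that C5-C6 should be the shorter of the two because it judged C5 the more electrophilic end of the dipole and C6 the more nucleophilic alkyne carbon; the latter is probably mistaken, since a donor ring on C6 normally makes the terminal C8 the more nucleophilic one.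

Now to the calculation, beginning with the geometry. The path runs in one stage, and the saddle point has a single imaginary frequency of 413i cm-1. The optimised structure has a C5-C6 distance of 2.37 Å at the transition state. The forecast of 2.20 Å for C5-C6 proved 0.17 Å too short. On the nitrogen side of the ring, the computed geometry has an N1-C8 distance of 2.34 Å, and the forecast of 2.35 Å for N1-C8 proved 0.01 Å too long, which counts as a hit. For scale, the finished ring has a C5-C6 distance of 1.43 Å at the product end of the path and an N1-C8 distance of 1.36 Å.

The bond orders are of Wiberg's kind, in the IAO basis, at B3LYP-D3(BJ)/def2-SVP. How far have the bonds come at the saddle point? The two new bonds carry a C5-C6 bond order of 0.22 at the transition state and an N1-C8 bond order of 0.23. The bonds within the partners stand at an N3-N1 bond order of 1.48, a C5-N3 bond order of 2.16 and a C6-C8 bond order of 2.57. C5-C6 stands at 17% of its change in bond order, and N1-C8 stands at 18% of its change in bond order. The blind forecast that the transition state would be early holds: the saddle point is early. Turning to the motion across the saddle point, C5-C6 makes up 59% of the stretching of the two forming bonds in the imaginary mode, and N1-C8 makes up 41% of the stretching of the two forming bonds in the imaginary mode.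

What remains is the energy. Energies are given in free energy (low modes after Grimme, 1 atm) at ωB97M-V/def2-TZVP//B3LYP-D3(BJ)/def2-SVP in the gas phase and a barrier is counted from the separated molecules, unless something else is named. The cost of bending the partners into their saddle-point shapes comes next: the electronic distortion energy of partner B at B3LYP-D3(BJ)/def2-SVP in the gas phase, 7.1 kcal/mol, is smaller than that of partner A, 11.0 kcal/mol. Against this stands an electronic interaction energy of -9.9 kcal/mol between the two distorted partners at the transition state at B3LYP-D3(BJ)/def2-SVP in the gas phase. On the orbital side, the gap from the HOMO of partner A to the LUMO of partner B at B3LYP-D3(BJ)/def2-SVP, 6.0 eV, is larger than the gap from the HOMO of partner B to the LUMO of partner A at B3LYP-D3(BJ)/def2-SVP, 5.7 eV. The calculation assigns the step an 8.1 kcal/mol barrier above the separated molecules, in electronic energy at B3LYP-D3(BJ)/def2-SVP in the gas phase. Going from the gas phase to a conductor-like polarizable continuum model of acetonitrile at B3LYP-D3(BJ)/def2-SVP, in electronic energy, raises the barrier, counted from the separated molecules, by 1.8 kcal/mol. Going from the gas phase to the SMD (solvation model based on density) continuum model of toluene at B3LYP-D3(BJ)/def2-SVP, in electronic energy, moves the barrier, counted from the separated molecules, by 0.4 kcal/mol: the two values count as about the same. The balance of the whole step is a -90.4 kcal/mol reaction energy between the separate, relaxed molecules of the two sides, in free energy (low modes after Grimme, 1 atm) at ωB97M-V/def2-TZVP//B3LYP-D3(BJ)/def2-SVP in the gas phase.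

The barrier that was asked for comes last. On the geometries optimised at B3LYP-D3(BJ)/def2-SVP, the saddle point's and those of the minima on both sides, the barrier in free energy (low modes after Grimme, 1 atm) above the separated molecules in the gas phase comes to 20.7 kcal/mol at B3LYP-D3(BJ)/def2-SVP, 24.4 kcal/mol at B3LYP/6-31G(d), 24.7 kcal/mol at M06-2X/def2-TZVP, 21.6 kcal/mol at PBE0-D3(BJ)/def2-TZVP and 23.3 kcal/mol at ωB97M-V/def2-TZVP. The blind forecast of 18.0 kcal/mol for the barrier in free energy (low modes after Grimme, 1 atm) above the separated molecules at ωB97M-V/def2-TZVP//B3LYP-D3(BJ)/def2-SVP in the gas phase proved 5.3 kcal/mol too low.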